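How far has the one new bond come at the transition state of this step? I start from the drawing: `COC[C:5]([C-:3](C(F)(F)F)[N+:7](C)=[CH2:8])=[O:1]>>COC[C:5]1=[C:3](C(F)(F)F)[N:7](C)[CH2:8][O:1]1`. As drawn, from left to right, this step is a ring closure of an acyl azomethine ylide to a 4-oxazoline.

I read the left side. C3 bears the minus sign and N7 the plus sign. N7 holds a methyl group and is double-bonded to C8, a methylene end. C3 also bears the trifluoromethyl group. It is joined to the carbonyl carbon C5, and C5 carries the methoxymethyl group. O1 is the carbonyl oxygen.

Now the right side. It holds a five-membered ring. C8-O1 forms. I count one bond forming and none breaking. N7-C8 drops to a single bond. C5-O1 drops to a single bond. C3-C5 rises to a double bond. The plus and minus signs are gone.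

I fix my terms: bond orders are Wiberg bond orders in the IAO basis and charges are IAO charges, at B3LYP-D3(BJ)/def2-SVP.

So I have questions. How long is the new bond at the top? How far have the neighbouring bonds moved? What happens at C8 and O1, the two atoms that meet? Is there a stop on the way?

I take the new bond. The optimised structure has C8-O1 at 2.06 Å at the transition state. The product has C8-O1 at 1.45 Å at the product end of the path.

Now its bond order. The transition state shows a bond order of 0.36 for C8-O1 at the transition state. C8-O1 stands at 31% of its change in bond order.

I move round the ring. The transition state has a bond order of 1.40 for C3-C5, a bond order of 1.45 for N7-C8 and a bond order of 1.44 for C5-O1.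

Next, the two atoms that meet. The reactant has C8 with a charge of -0.18 e at the reactant end of the path, and then the calculation shows C8 with a charge of -0.03 e at the transition state. For the oxygen I find O1 with a charge of -0.48 e at the reactant end of the path, and then O1 with a charge of -0.45 e at the transition state.

Where on the path does this point lie? The transition state is early. And the stop I asked about? The path runs in one stage.

Now the energy: energies are given in electronic energy at ωB97M-V/def2-TZVP//B3LYP-D3(BJ)/def2-SVP in the gas phase and a barrier is counted from the minimum at the reactant end of the path, unless something else is named. How high is the climb? The calculation finds a barrier that comes to 2.4 kcal/mol in electronic energy above the minimum at the reactant end of the path at ωB97M-V/def2-TZVP//B3LYP-D3(BJ)/def2-SVP in the gas phase.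

Where does the step end? The ring closure comes with a reaction energy that comes to -15.6 kcal/mol in electronic energy between the minima at the two ends of the path at ωB97M-V/def2-TZVP//B3LYP-D3(BJ)/def2-SVP in the gas phase.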